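Let us look at what is drawn on the board: `CC(C)(C)[CH:3]=[N+:5]=[N-:4].N#CC[C:9]#[CH:7]>>CC(C)(C)[C@@H:3]1[N:5]=[N:4][C:9](CC#N)=[CH:7]1`. On the left stands `CC(C)(C)[CH:3]=[N+:5]=[N-:4]`, with a tert-butyl group on C3, the carbon end of the diazo unit. N5 sits in the middle of that unit and N4 at its other end. The partner is `N#CC[C:9]#[CH:7]`: C7 is the terminal alkyne carbon and carries a hydrogen, while C9 carries the cyanomethyl group. C3-C7 forms and N4-C9 forms, and the product `CC(C)(C)[C@H:3]1[CH:7]=[C:9](CC#N)[N:4]=[N:5]1` has a ring of five atoms. C3-N5 drops to a single bond along the way. Our second member, `[CH2:3]=[N+:5]=[N-:4]`, has a hydrogen on C3 and meets the same alkyne. The one change sits directly on an atom that gains a bond.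

From these structures alone, what should the group do? The forecaster pictured the tert-butyl group on C3 pressing toward the hydrogen on C7 as the ring closes. It reasoned that the group would be a weak donor at C3 and would give some electronic help. It thought the repulsion at the forming bond would outweigh that help. The forecaster concluded that the hydrogen member would have the lower barrier, and that the tert-butyl member would lie above it by a gap that the help would temper.

Here the level is ωB97M-V/def2-TZVP//B3LYP-D3(BJ)/def2-SVP in the gas phase, energies are told in electronic energy and a barrier is measured from the separated molecules, save where something else is named. On the order of the two barriers, the blind forecast that the hydrogen member would have the lower barrier does not hold: the barrier in electronic energy above the separated molecules at ωB97M-V/def2-TZVP//B3LYP-D3(BJ)/def2-SVP in the gas phase for the tert-butyl member, 11.2 kcal/mol, is lower than that for the hydrogen member, 14.4 kcal/mol. The blind forecast of 2.5 kcal/mol for the gap by which the hydrogen member would lie below the other, both barriers taken in electronic energy above the separated molecules at ωB97M-V/def2-TZVP//B3LYP-D3(BJ)/def2-SVP in the gas phase, came out 5.7 kcal/mol too large. Read across the pair, the barrier in electronic energy above the separated molecules at ωB97M-V/def2-TZVP//B3LYP-D3(BJ)/def2-SVP in the gas phase of the tert-butyl member lies 3.2 kcal/mol below that of the hydrogen member.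

Now we walk to the transition state of each member. The bond to ask about is C3-C7, at the very carbon that carries the change. Then we take N4-C9, at the other end of the diazo unit, and we ask how evenly the pair of new bonds grows. The bond orders are of Wiberg's kind, in the IAO basis, at B3LYP-D3(BJ)/def2-SVP. Across the two members, the two members are about the same in the mean share of their change in bond order that the two forming bonds have made, the share of its change in bond order that C3-C7 has made, the share of its change in bond order that N4-C9 has made and the synchronicity, all at the transition state. And where on the path does the saddle point stand? The transition state is early in both members.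

Next we go to the end of the path, with the new ring closed and the triple bond C7-C9 reduced to a double bond. Here the reaction energy in electronic energy between the separate, relaxed molecules of the two sides at ωB97M-V/def2-TZVP//B3LYP-D3(BJ)/def2-SVP in the gas phase for the hydrogen member, -60.9 kcal/mol, is higher than that for the tert-butyl member, -63.4 kcal/mol. For the geometry's own method, the barrier in electronic energy above the separated molecules at B3LYP-D3(BJ)/def2-SVP in the gas phase for the tert-butyl member, 7.7 kcal/mol, is lower than that for the hydrogen member, 11.0 kcal/mol.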